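The case starts from a four-membered ring, `O=[C:8]1[CH:5]=[C:9](c2ccccc2)[C@H:2]1C1CC1`. The ring holds C8, C5, C9 and C2. C8 carries the carbonyl oxygen, C9 carries a phenyl group, and C5 bears one hydrogen and is joined to C9 by the ring's double bond. C2, the saturated ring carbon, carries a cyclopropyl group and one hydrogen, and it is drawn as a stereocentre. C2 stands between the carbonyl carbon and the phenyl-bearing carbon.

The reaction as drawn is `O=[C:8]1[CH:5]=[C:9](c2ccccc2)[C@H:2]1C1CC1>>O=[C:8]=[CH:5]/[C:9](c1ccccc1)=[CH:2]\C1CC1`. Comparing the two sides, C8-C2 breaks and the ring is gone. C8-C5 rises to a double bond, C9-C2 rises to a double bond, and C5-C9 drops to a single bond. The phenyl group stays on C9 and the cyclopropyl group stays on C2, and the double bond between those two carbons carries a drawn geometry.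

The step drawn here, read from left to right, is an electrocyclic ring opening of a cyclobutenone to a vinylketene.

What, then, is meant by the barrier of this step? How high does the saddle point stand, and from which minimum is that height taken? What happens to the number when the functional and the basis set change on one and the same set of geometries? And where, in energy, does the step end?

For the height of the saddle point a convention comes in: the level is ωB97M-V/def2-TZVP//B3LYP-D3(BJ)/def2-SVP in the gas phase and the energies are given in electronic energy, unless something else is named; a barrier is counted from the reactant at its lowest located minimum. The step carries a barrier of 31.2 kcal/mol in electronic energy above the reactant at its lowest located minimum at ωB97M-V/def2-TZVP//B3LYP-D3(BJ)/def2-SVP in the gas phase.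

The drawn step has one molecule on the left, so the count involves no separated partners. The path itself also ends in a minimum on the reactant side, and that minimum is a starting point of its own. From there the calculation finds a barrier of 31.1 kcal/mol in electronic energy above the minimum at the reactant end of the path at ωB97M-V/def2-TZVP//B3LYP-D3(BJ)/def2-SVP in the gas phase.

Next comes the level of theory, with the geometries held fixed. What do other functionals and basis sets make of the same saddle point and the same minima? On the geometries optimised at B3LYP-D3(BJ)/def2-SVP, the saddle point's and those of the minima on both sides, the barrier in electronic energy above the reactant at its lowest located minimum in the gas phase comes to 28.2 kcal/mol at B3LYP-D3(BJ)/def2-SVP, 26.8 kcal/mol at B3LYP-D3(BJ)/def2-TZVP, 29.5 kcal/mol at PBE0-D3(BJ)/def2-TZVP, 33.6 kcal/mol at ωB97X-D/def2-SVP and 31.2 kcal/mol at ωB97M-V/def2-TZVP.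

Each of these can also be set against the level of the geometries themselves. With the functional kept and the basis set changed, in electronic energy in the gas phase, the change from B3LYP-D3(BJ)/def2-SVP to B3LYP-D3(BJ)/def2-TZVP//B3LYP-D3(BJ)/def2-SVP lowers the barrier, counted from the reactant at its lowest located minimum, by 1.4 kcal/mol. With the functional changed as well, in electronic energy in the gas phase, the change from B3LYP-D3(BJ)/def2-SVP to PBE0-D3(BJ)/def2-TZVP//B3LYP-D3(BJ)/def2-SVP raises the barrier, counted from the reactant at its lowest located minimum, by 1.4 kcal/mol. With the basis set kept and the functional changed, in electronic energy in the gas phase, the change from B3LYP-D3(BJ)/def2-SVP to ωB97X-D/def2-SVP//B3LYP-D3(BJ)/def2-SVP raises the barrier, counted from the reactant at its lowest located minimum, by 5.4 kcal/mol.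

Where does the step lead? The step shows a 0.2 kcal/mol reaction energy in electronic energy between the minima at the two ends of the path at B3LYP-D3(BJ)/def2-SVP in the gas phase. The same path ends with a 1.5 kcal/mol reaction energy in electronic energy between the minima at the two ends of the path at ωB97M-V/def2-TZVP//B3LYP-D3(BJ)/def2-SVP in the gas phase.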